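`Cl[C:1]#[N+:2][N-:9]c1ccccc1.C1COC([C:7]#[CH:4])O1`

C1-C7 and N9-C4 are the two bonds to be made in `Cl[C:1]#[N+:2][N-:9]c1ccccc1.C1COC([C:7]#[CH:4])O1>>Cl[c:1]1[n:2][n:9](-c2ccccc2)[cH:4][c:7]1C1OCCO1`, and the drawing has none to break. The step drawn here, read from left to right, is a 1,3-dipolar cycloaddition of a nitrile imine to an alkyne.

What does the nitrile imine bring to these bonds? It supplies a chain of three atoms, C1, N2 and N9. C1 carries a chlorine atom and is joined to N2 by a triple bond. N2 carries the formal positive charge. N9 carries the formal negative charge and a phenyl ring.

What does the alkyne bring? Its two reacting carbons are C7 and C4, joined by a triple bond. C4 is the terminal carbon and carries one hydrogen. C7 carries a dioxolane ring, a five-membered ring of three carbons and two oxygens, through the ring carbon that stands between the two oxygen atoms.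

Which end meets which? The chlorine-bearing carbon C1 pairs with C7, the alkyne carbon with the dioxolane ring. The phenyl-bearing nitrogen N9 pairs with the terminal carbon C4.

What becomes of the two triple bonds? C1-N2 and C7-C4, each drawn triple in its reactant, stand in the product as bonds of the new ring.

What is new in the product? A five-membered pyrazole ring closes through C1, N2, N9, C4 and C7, with chlorine on C1, phenyl on N9, hydrogen on C4 and the dioxolane ring on C7.

Electronic energies in the gas phase, barriers from the complex of the two partners; both levels on geometries from B3LYP-D3(BJ)/def2-SVP. This step's barrier is 4.8 kcal/mol at B3LYP-D3(BJ)/def2-SVP and 5.7 kcal/mol at B3LYP-D3(BJ)/def2-TZVP: it moves by +0.9 kcal/mol. Computed alike, 121 steps of its class show a median move of +0.8 kcal/mol; eight of ten moves range from 0.0 kcal/mol to +1.2 kcal/mol: this step lies inside that span. The B3LYP-D3(BJ)/def2-TZVP barrier of a next step computed alike is estimated from its B3LYP-D3(BJ)/def2-SVP barrier by adding the class's median, and 0.8 kcal/mol is the allowance: among the steps counted the allowance covered eight of ten or more. With no median added, this step's two barriers, 4.8 kcal/mol and 5.7 kcal/mol, are 0.9 kcal/mol apart; the sum comes to 5.6 kcal/mol with the median, 0.1 kcal/mol away: within the allowance. This step is itself among the 121 steps counted.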